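`Br[C:3]([CH:4]=[CH2:9])=[CH2:2].C1CC1[CH:1]=[O:8]>>Br[C:3]1=[CH:4][CH2:9][C@H:1](C2CC2)[O:8][CH2:2]1`

`Br[C:3]([CH:4]=[CH2:9])=[CH2:2].FC(F)(F)[CH:1]=[O:8]>>FC(F)(F)[C@H:1]1[CH2:9][CH:4]=[C:3](Br)[CH2:2][O:8]1`

One class holds both reactions shown: taken from left to right as drawn, either one is a hetero-Diels-Alder reaction of a diene with a heterodienophile.

The single change between the two structures is the group on C1: a cyclopropyl group in the cyclopropyl member, a trifluoromethyl group in the trifluoromethyl member. On the left-hand side of each reaction stand two molecules: the same diene, with double bonds at C3-C2 and C9-C4 and a bromine atom on C3, and an aldehyde, whose carbonyl bond is C1-O8. The right-hand side holds one molecule, a six-membered ring running through O8, C2, C3, C4, C9 and C1. Two bonds are new in both members: C9-C1 forms between one end of the diene and the carbonyl carbon, and C2-O8 forms between the other end of the diene and the carbonyl oxygen. No pair of bonded atoms comes apart. C3-C2, C9-C4 and C1-O8 each drop to a single bond, and C4-C3 rises to a double bond. The changed group is bonded to C1 on both sides, and C1 is an atom whose bonds change: on the left it is the carbonyl carbon, on the right the ring carbon bonded to O8 and C9.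

Which member has the lower, that is the more negative, reaction energy is said only for differences above 1.0 kcal/mol; at neither level is a structure relaxed again: reactants and products stand as optimised at B3LYP-D3(BJ)/def2-SVP; the four reaction energies are electronic energies, computed for the gas phase; either member's reaction energy is a difference between the separate, relaxed molecules of the two sides: right-hand side less left-hand side. The reaction energies at M06-2X/def2-TZVP are -25.5 kcal/mol (the cyclopropyl member) and -37.6 kcal/mol (the trifluoromethyl member): a difference of 12.1 kcal/mol, and the trifluoromethyl member lies lower. The cyclopropyl member's reaction energy at ωB97M-V/def2-TZVP amounts to -25.5 kcal/mol, the trifluoromethyl member's to -36.5 kcal/mol, so that the trifluoromethyl member lies 11.0 kcal/mol lower. The difference, the trifluoromethyl member's reaction energy less the cyclopropyl member's, is what a formal exchange would cost or give: the trifluoromethyl member's reaction forwards together with the cyclopropyl member's backwards. Putting ωB97M-V/def2-TZVP in place of M06-2X/def2-TZVP shifts the cyclopropyl member's reaction energy by 0.0 kcal/mol and the trifluoromethyl member's by +1.1 kcal/mol: the difference goes from -12.1 kcal/mol to -11.0 kcal/mol, a change of 1.1 kcal/mol. Within the class (527 counted pairs from 530 reactions), one reaction energy shifts by 0.7 kcal/mol and a pair's difference by 0.2 kcal/mol (median sizes); in eight pairs out of ten the difference changes by 0.5 kcal/mol at most; for the 373 pairs that can be ranked at M06-2X/def2-TZVP, the ranking at ωB97M-V/def2-TZVP is the same in 354, reversed in none and too close to call in 19; this pair was itself counted. For a pair of the class that was not counted, the difference at ωB97M-V/def2-TZVP can be put equal to the one at M06-2X/def2-TZVP, a rule that is off by 0.5 kcal/mol or less eight times out of ten; in 354 of the 373 ranked pairs the lower member stays the same; single reaction energies are shifted at least twice as much, 0.7 kcal/mol against 0.2 kcal/mol in the median; the 0.5 kcal/mol reflects how the differences scatter, not how accurate either level is. For this pair the rule is off by 1.1 kcal/mol, a miss outside the 0.5 kcal/mol that covers eight pairs in ten; the ranking is the same both times: the trifluoromethyl member lies lower at M06-2X/def2-TZVP and at ωB97M-V/def2-TZVP.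

How often such an estimate holds was counted on some computed cases of the class; for further cases it may hold less often.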